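`CC(C)/[CH:9]=[CH:4]/[CH2:1][O:7][C:3](C(Cl)(Cl)Cl)=[NH:8]`

Trust nothing that the drawing cannot show. Read the reactant along its chain. An isopropyl group sits on C9, and C9 is joined by a double bond to C4. C4 is joined to C1, a methylene carbon, and C1 carries O7. O7 leads to C3, which bears a trichloromethyl group and a double bond to N8, and N8 carries one hydrogen. N8 and C9 have no bond between them on the left of the drawing, and they have one on the right: `CC(C)/[CH:9]=[CH:4]/[CH2:1][O:7][C:3](C(Cl)(Cl)Cl)=[NH:8]>>CC(C)[C@@H:9]([CH:4]=[CH2:1])[NH:8][C:3](C(Cl)(Cl)Cl)=[O:7]`.

As drawn, from left to right, this step is a [3,3]-sigmatropic rearrangement of an allylic imidate to an amide (the Overman type).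

Compare the two sides atom by atom. N8-C9 forms and O7-C1 breaks. C3-O7 rises to a double bond and N8-C3 drops to a single bond. C1-C4 rises to a double bond and C4-C9 drops to a single bond. The trichloromethyl group stays on C3 and the isopropyl group stays on C9, which on the right also carries N8, one hydrogen and the vinyl group made of C4 and C1. At the transition state the reacting atoms form a ring of six atoms, C1, C4, C9, N8, C3 and O7, in a chair.

A sceptic asks for distances and heights, and the terms for them come now. Energies are given in electronic energy at B3LYP-D3(BJ)/def2-SVP in the gas phase and a barrier is counted from the minimum at the reactant end of the path, unless something else is named. Further, by bond order is meant the Wiberg bond order in the IAO basis.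

Look at N8 and C9, then at O7 and C1. How far apart does the calculation hold each pair, at a point on the climb? 23% into the stretch of the path in which the bonds change, the electronic energy at B3LYP-D3(BJ)/def2-SVP in the gas phase stands at 24.2 kcal/mol above the minimum at the reactant end of the path; N8-C9 is 2.40 Å long (bond order 0.11), O7-C1 is 1.77 Å long (0.61).

Where, then, does the transition state lie? The transition state lies at 41% of the stretch of the path in which the bonds change. How high is that saddle point? The climb comes out as a barrier of 27.5 kcal/mol at B3LYP-D3(BJ)/def2-SVP in the gas phase, in electronic energy, above the minimum at the reactant end of the path. Beside it stands a barrier of 33.5 kcal/mol at ωB97M-V/def2-TZVP//B3LYP-D3(BJ)/def2-SVP in the gas phase, in electronic energy, above the minimum at the reactant end of the path.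

Do O7-C1 and N8-C9 change together, or one after the other? Along the path O7-C1 changes before N8-C9. At what point does each bond pass the middle of its change? O7-C1 reaches half of its change at 35% of the stretch of the path in which the bonds change, and N8-C9 reaches half of its change at 59% of that stretch. And at the transition state itself, which of the two has gone further? O7-C1 is further along than N8-C9 at the transition state. How far through their change is the pair at that point? The two forming and breaking bonds have made 44% of their change in bond order at the transition state, on average: by that measure (under 40% early, over 60% late) it is central; where it lies on the way, in per cent of the stretch, is another measure. The path has a single stage.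

Past the saddle point, what remains of O7-C1, and what has N8-C9 become? 96% into the stretch of the path in which the bonds change, the electronic energy at B3LYP-D3(BJ)/def2-SVP in the gas phase stands at 4.7 kcal/mol above the minimum at the reactant end of the path; N8-C9 is 1.60 Å long (bond order 0.86), O7-C1 is 2.46 Å long (0.03). At 96% of that stretch the path is not yet at its end: the energy there lies 21.2 kcal/mol above the minimum at the product end of the path. The step comes out with a reaction energy of -16.5 kcal/mol at B3LYP-D3(BJ)/def2-SVP in the gas phase, in electronic energy, between the minima at the two ends of the path.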